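Student: Which bonds change when these two molecules meet, and how high is the barrier?

Tutor: Let us start with the drawing, atom by atom: `CC(=O)[N-:9][N+:2](C)=[CH2:4].N#C[CH:1]=[CH2:3]>>CC(=O)[N:9]1[N:2](C)[CH2:4][CH2:3][C@@H:1]1C#N`. In the first molecule, N9 carries an acetyl group and a formal negative charge. Its neighbour N2 carries a methyl group and a formal positive charge, and N2 is doubly bonded to C4, a methylene end with two hydrogens. That gives a chain of three atoms: N9, N2, C4. In the second molecule, C1 carries the cyano group and one hydrogen, and it is doubly bonded to C3, a methylene end with no substituent.

Now ask what can join to what. The chain has two ends, N9 and C4, and the alkene has two ends, C1 and C3. Joining each end of the chain to one end of the alkene closes a ring of five atoms. The product as drawn tells us which pairing this is. Read round its ring: N9, N2, C4, C3, C1, and back to N9. The two methylene carbons meet, and the acetyl-bearing nitrogen meets the cyano-bearing carbon.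

So two bonds form. C4-C3 forms between the methylene ends, and N9-C1 forms between the nitrogen and the carbon with the cyano group. C4-N2 drops to a single bond, and C3-C1 drops to a single bond. The formal charges on N9 and N2 are gone in the product, where each nitrogen has three single bonds to its neighbours and the acetyl and methyl groups stay outside the ring. C1 is now a stereocentre, bearing the cyano group, a hydrogen, N9 and C3. The transition state between these structures is the exo one.

Each number in a solvent rests on single points at the gas-phase geometries, in electronic energy at B3LYP-D3(BJ)/def2-SVP, and is set against the gas phase; the barrier is counted from the complex of the two partners; up to 0.5 kcal/mol counts as about the same. The calculation gives this step a barrier of 4.6 kcal/mol in the gas phase. For acetonitrile, the conductor-like model raises the barrier by 0.8 kcal/mol; SMD raises it by 0.5 kcal/mol: the second counts as about the same as in the gas phase. For toluene, the conductor-like model raises the barrier by 0.4 kcal/mol; SMD raises it by 0.2 kcal/mol: both count as about the same as in the gas phase. Acetonitrile and toluene leave the barrier about where the other does, 0.4 kcal/mol apart, both in the conductor-like model. By charge is meant the IAO charge. The labelled atoms are N9, N2 and C4 of the acetyl-bearing reactant and C3 and C1 of the cyano-bearing one, and at them C4-C3 forms, N9-C1 forms, C4-N2 drops to a single bond and C3-C1 drops to a single bond. The labelled atoms bear 0.13 e less charge, whatever its sign, at the transition state than at the reactant end of the path. In every 100 steps computed alike whose labelled atoms bear over 0.10 e less charge, signs aside, at the transition state, acetonitrile in the conductor-like model lowers the barrier in 31, raises it in 33 and leaves it about the same in 36: this step belongs to the 33 with the higher barrier; in SMD acetonitrile leaves this step's barrier about the same.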